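The bonds to be made in `C=[CH:8]CC(O)CO.O=[C:9]=[NH:5]>>C=[C:8](CC(O)CO)[C:9](=O)[NH2:5]` are C9-C8 and N5-H8, and the bond to be broken is C8-H8. A class here gathers steps in which the same bonds change; in this step a carbon-carbon bond forms, a hydrogen-nitrogen bond forms, a carbon-hydrogen bond breaks and a carbon-nitrogen double bond becomes a single bond; its fellow members are steps that start from two molecules, from a public data set, recomputed here. The sorting looks at the changing bonds and at which of them share an atom, at nothing beyond in the molecules; the members hold up to 10 non-hydrogen atoms. The alkene `C=[CH:8]CC(O)CO` is a chain of five carbons: a terminal vinyl group, a methylene link, a carbon bearing a secondary hydroxyl group and a terminal carbon bearing a primary hydroxyl group. The two hydroxyl groups stand on adjacent carbons, and the secondary alcohol carbon is a stereocentre drawn with no configuration. C8 is the inner carbon of the vinyl group; as drawn it carries H8, the doubly bonded methylene end and the methylene link to the diol portion. The partner `[NH:5]=[C:9]=O` is isocyanic acid, a chain of three heavy atoms with C9 in the middle, doubly bonded to N5 on one side and to oxygen on the other. N5 carries one hydrogen, and C9 carries none. Both reactants and the product are neutral as drawn. In this one step, H8 passes from C8 to N5 while C8 and C9 become bonded, and C9-N5 drops to a single bond. The reacting atoms C8, H8, N5 and C9 form a ring of four atoms at the saddle point. The product `C=[C:8](CC(O)CO)[C:9]([NH2:5])=O` is a primary amide: C8 now bears C9 where H8 stood, and N5 now bears the former H8 beside its original hydrogen. Gas phase, electronic energies, barriers from the separated molecules; the geometries come from B3LYP-D3(BJ)/def2-SVP. At B3LYP/def2-SVP this step's barrier is 58.0 kcal/mol, at B3LYP-D3(BJ)/def2-SVP 51.9 kcal/mol: a move by -6.1 kcal/mol. Eight of ten of the 76 steps of its class computed alike show a move between -6.0 kcal/mol and -3.3 kcal/mol, with a median of -4.4 kcal/mol: this step lies under the lower end of that span. With the median of the class added, the barrier at B3LYP/def2-SVP met the one at B3LYP-D3(BJ)/def2-SVP within 1.6 kcal/mol in eight of ten or more of the counted steps; the same sum and allowance serve for a next step computed alike. This step's own barriers, 58.0 kcal/mol at B3LYP/def2-SVP and 51.9 kcal/mol at B3LYP-D3(BJ)/def2-SVP, differ by 6.1 kcal/mol; once the median is added the distance is 1.7 kcal/mol (the sum: 53.6 kcal/mol): outside the allowance. This step belongs to the 76 steps counted.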